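Start with what sits on and next to the reacting atoms in `C[C:7](=[CH2:9])[C:5](C)=[O:3].C1C[CH:8]=[CH:6]O1>>C[C:7]1=[C:5](C)[O:3][C@H:8]2CCO[C@H:6]2[CH2:9]1`. As drawn, from left to right, this step is a hetero-Diels-Alder reaction of a heterodiene with an alkene.

`[CH2:9]=[C:7](C)[C:5](C)=[O:3]` is a methyl ketone with a methylene end. C5 is the carbonyl carbon: it carries O3 and a methyl group. C7, bonded to C5, carries a second methyl group and is double-bonded to C9, a terminal methylene with two hydrogens. The four atoms of the heterodiene run O3, C5, C7, C9, with a methyl group on each inner carbon and only hydrogens on C9.

`[CH:8]1=[CH:6]OCC1` is a five-membered cyclic enol ether, and its C6-C8 double bond is the alkene. C6 bears one hydrogen and is bonded to the ring oxygen. C8 bears one hydrogen and is bonded to a ring methylene. A second ring methylene completes the path from there to the ring oxygen.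

Two bonds form. C9-C6 joins the methylene end of the heterodiene to the carbon bearing the ring oxygen. O3-C8 joins the carbonyl oxygen to the carbon bearing the ring methylene. C5-O3 drops to a single bond, C9-C7 drops to a single bond, and C6-C8 drops to a single bond, while C7-C5 rises to a double bond. The transition state is exo, and its reacting atoms form a ring of six atoms.

New in the product is a six-membered ring containing O3, fused to the old five-membered ring along C6-C8. Its C7-C5 double bond carries both methyl groups, and C6 and C8 each keep one hydrogen.

On geometries from B3LYP-D3(BJ)/def2-SVP throughout: electronic energies in the gas phase, with barriers from the separated molecules. +0.1 kcal/mol: by so much this step's barrier moves from M06-2X/def2-TZVP, 29.1 kcal/mol, to ωB97M-V/def2-TZVP, 29.2 kcal/mol. The 153 steps of its class computed alike show +0.4 kcal/mol in the median for that change, eight of ten between 0.0 kcal/mol and +0.8 kcal/mol: this step lies inside that span. Between M06-2X/def2-TZVP and ωB97M-V/def2-TZVP the class's median move is small, +0.4 kcal/mol: on a next step of this class computed alike it is the allowance that counts: 0.4 kcal/mol around the barrier at M06-2X/def2-TZVP with the median added, as in eight of ten or more of these steps. For this step the sum is 29.5 kcal/mol and the barrier at ωB97M-V/def2-TZVP 29.2 kcal/mol: 0.3 kcal/mol apart, within the allowance; taken as it is, the barrier at M06-2X/def2-TZVP misses that at ωB97M-V/def2-TZVP by 0.1 kcal/mol; this step is one of the 153 steps counted.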